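`COC(=O)[C:6]1=[C:8](c2ccco2)[O:9][C:7](=[O:1])[C:3]1=[O:4]`

The methyl ester group sits on C6 and a furan ring on C8 of this five-membered ring, the carbonyl carbons C7 and C3 stand side by side, and O9 links C7 back to C8: `COC(=O)[C:6]1=[C:8](c2ccco2)[O:9][C:7](=[O:1])[C:3]1=[O:4]>>COC(=O)[C:6]([C:8](c1ccco1)=[O:9])=[C:3]=[O:4].[C-:7]#[O+:1]`. The step drawn here, read from left to right, is a loss of carbon monoxide from a furan-2,3-dione to an alpha-oxoketene.

Reading the drawing atom by atom, two bonds break, O9-C7 and C7-C3. Carbon C7 leaves the ring with O1 still attached. What remains on the right is an open chain, with C6 bonded to the ester group, to the ketone carbon C8 and to the ketene carbon C3. Across the arrow, C6-C8 drops to a single bond, O9-C8 rises to a double bond, C3-C6 rises to a double bond, and C7-O1 rises to a triple bond. The ester group and the furan ring appear unchanged on the right.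

Anyone planning to make or keep such a ring has some plain questions here. How high is the saddle point between these two sides? How much does that number depend on the level used for the energy? And what energy separates the ring from its two fragments once they stand apart?

The saddle point and the minima on both sides were optimised at B3LYP-D3(BJ)/def2-SVP, and every other level named here is a single point on those geometries. Unless something else is named, barriers are counted from the reactant at its lowest located minimum and given in electronic energy, in the gas phase, at B3LYP-D3(BJ)/def2-SVP.

The climb from the ring to the saddle point comes out as a 32.7 kcal/mol barrier above the reactant at its lowest located minimum, in electronic energy at B3LYP-D3(BJ)/def2-SVP in the gas phase. One single point on those geometries brings a 30.1 kcal/mol barrier above the reactant at its lowest located minimum, in electronic energy at M06-2X/6-311+G(d,p)//B3LYP-D3(BJ)/def2-SVP in the gas phase. The remaining single point brings a 33.0 kcal/mol barrier above the reactant at its lowest located minimum, in electronic energy at ωB97X-D/def2-TZVP//B3LYP-D3(BJ)/def2-SVP in the gas phase.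

Now the two sides of the drawing, taken as separate molecules: the ring on the left, the chain and carbon monoxide on the right. The calculation arrives at a reaction energy that comes to 23.8 kcal/mol between the separate, relaxed molecules of the two sides, in electronic energy at B3LYP-D3(BJ)/def2-SVP in the gas phase. Next comes a reaction energy that comes to 14.3 kcal/mol between the separate, relaxed molecules of the two sides, in electronic energy at M06-2X/6-311+G(d,p)//B3LYP-D3(BJ)/def2-SVP in the gas phase. The third entry is a reaction energy that comes to 17.0 kcal/mol between the separate, relaxed molecules of the two sides, in electronic energy at ωB97X-D/def2-TZVP//B3LYP-D3(BJ)/def2-SVP in the gas phase.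

How far does each single-point barrier lie from the barrier at the level of the geometries? For the saddle point of this ring, going from B3LYP-D3(BJ)/def2-SVP to M06-2X/6-311+G(d,p)//B3LYP-D3(BJ)/def2-SVP, in electronic energy in the gas phase, lowers the barrier, counted from the reactant at its lowest located minimum, by 2.6 kcal/mol. As for the remaining single point, going from B3LYP-D3(BJ)/def2-SVP to ωB97X-D/def2-TZVP//B3LYP-D3(BJ)/def2-SVP, in electronic energy in the gas phase, moves the barrier, counted from the reactant at its lowest located minimum, by 0.3 kcal/mol: the two values count as about the same.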